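`C[Si](C)(C)[N:8]=[N+:5]=[N-:2].COC[C:9]#[CH:1]`

Let me run this one atom by atom. The ring in which the bonds change has five atoms: N8, N5, N2, C9 and C1. Three of them come from the azide `C[Si](C)(C)[N:8]=[N+:5]=[N-:2]`, where N8 carries the trimethylsilyl group, N5 sits in the middle with a formal positive charge, and N2 is the terminal nitrogen with a formal negative charge. The other two come from the alkyne `[CH:1]#[C:9]COC`. There C1 is the terminal carbon with its hydrogen, and C9 carries the methoxymethyl group.

Now the product, `COC[c:9]1[n:2][n:5][n:8]([Si](C)(C)C)[cH:1]1`. I trace the ring. N8 is joined to C1. N2 is joined to C9. So two bonds form: N8-C1 forms and N2-C9 forms. No bond breaks. The silyl group stays on N8 and the methoxymethyl group stays on C9. The triple bond of the alkyne is drawn as a ring bond in the product. The whole change is `C[Si](C)(C)[N:8]=[N+:5]=[N-:2].COC[C:9]#[CH:1]>>COC[c:9]1[n:2][n:5][n:8]([Si](C)(C)C)[cH:1]1`.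

What is open? Where on the path does the transition state lie? How high is it? Do the two new bonds change together or one after the other? I commit to walking the path from the reactant end and reading each answer where it comes.

Two conventions before any number. For bonding, the charges are IAO charges and the bond orders are of Wiberg's kind, in the IAO basis. For energies, barriers are counted from the complex of the two partners; unless something else is named they are given in electronic energy, in the gas phase, at B3LYP-D3(BJ)/def2-SVP.

I start on the reactant side and look at the two gaps that have to close, from the silylated nitrogen to the terminal carbon and from the terminal nitrogen to the substituted carbon. In the calculation, at 26% of the stretch of the path in which the bonds change the electronic energy at B3LYP-D3(BJ)/def2-SVP in the gas phase is 23.1 kcal/mol above the complex of the two partners, with N8-C1 at 2.20 Å (bond order 0.24), N2-C9 at 2.25 Å (0.23).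

That is one point on the climb. Now the top itself. Where is it? The computed path says that the transition state lies at 32% of the stretch of the path in which the bonds change. How is that to be judged? Judged by how far the bond changes have come, the transition state is early.

Next, the height. The saddle point stands for a 23.6 kcal/mol barrier in electronic energy above the complex of the two partners at B3LYP-D3(BJ)/def2-SVP in the gas phase. A second level on the same geometry gives a 25.8 kcal/mol barrier in electronic energy above the complex of the two partners at ωB97M-V/def2-TZVP//B3LYP-D3(BJ)/def2-SVP in the gas phase.

Now I go to the product end. What to look at there is again the same pair of contacts, and where the energy stands relative to the starting complex. Close to the end, at 96% of the stretch of the path in which the bonds change the electronic energy at B3LYP-D3(BJ)/def2-SVP in the gas phase is 38.9 kcal/mol below the complex of the two partners, with N8-C1 at 1.47 Å (bond order 1.17), N2-C9 at 1.44 Å (1.22).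

One question is left, the order of the two new bonds. Does the silylated end or the terminal end of the azide close its bond first? The bond orders followed over the whole path settle it: along the path N8-C1 and N2-C9 change together.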